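Which bonds have to be made and broken in `C[C:4](=O)[N:5](C)/[CH:8]=[N:1]/c1cccnc1>>C[C:4](=O)[N:1](c1cccnc1)/[CH:8]=[N:5]/C`? C4-N1 forms and C4-N5 breaks.

The step drawn here, read from left to right, is a 1,3-shift of an acyl group between the two nitrogens of an amidine.

What does the reactant hold at the reacting atoms? N5 has three partners: a methyl group, an acetyl group bound through its carbonyl carbon C4, and C8. C8 bears one hydrogen and is double-bonded to N1. N1 has one further substituent, a pyridine ring joined at the position meta to the ring nitrogen.

What stands at those atoms in the product? The acetyl group sits on N1, whose other two partners are the pyridine ring and C8. N5 is double-bonded to C8 and carries the methyl group as its one substituent.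

How do the bonds between the three atoms of the amidine core change? N5-C8 rises to a double bond, and C8-N1 drops to a single bond.

Which atom leaves its partner? C4 passes from N5 to N1, with its methyl group and its oxygen.

All barriers rest on electronic energies from B3LYP-D3(BJ)/def2-SVP; barriers are heights above the reactant at its lowest located minimum; a solvent model enters by single points alone, on the geometries optimised in the gas phase. This step's barrier stands at 39.3 kcal/mol in the gas phase and at 38.9 kcal/mol in a conductor-like polarizable continuum model of toluene: the change of medium shifts the barrier by -0.4 kcal/mol. Among the steps counted for the class, 86 in all, the barrier shifts by a median of -1.1 kcal/mol, in eight of ten steps by -2.0 kcal/mol to -0.4 kcal/mol; this step belongs to those counted and lies at the upper edge of that span. Where a further step of this class comes in, the class's rule gives that step's barrier in the conductor-like model of toluene as the one in the gas phase less 1.1 kcal/mol, in most cases within 0.9 kcal/mol (so far does the span reach from its median); no error of a continuum model is in that margin, only the spread of the shift; with 0.9 kcal/mol of margin on 1.1 kcal/mol, eight cases of ten share the sign of the shift, while its size runs from -2.0 kcal/mol to -0.4 kcal/mol. For the step at hand, 39.3 kcal/mol less 1.1 kcal/mol gives 38.2 kcal/mol; the barrier computed in the conductor-like model of toluene is 38.9 kcal/mol; the gap, 0.7 kcal/mol, lies inside the margin; with nothing taken off the gap would be 0.4 kcal/mol: on this step the rule does worse than leaving the barrier as it is.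

How often such an estimate holds was counted on some computed cases of the class; for further cases it may hold less often.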